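Bonds to make and break, read off `Br[C:6]([CH:4]=[C:7]=[O:2])=[O:3].C[CH:9]=[O:8]>>C[C@H:9]1[O:3][C:6](Br)=[CH:4][C:7](=[O:2])[O:8]1`.

The step drawn here, read from left to right, is a [4+2] cycloaddition of an alpha-oxoketene with a carbonyl compound to a 1,3-dioxin-4-one.

Two bonds are new on the product side: O3-C9 and C7-O8. No atom pair comes apart; what goes is double-bond character. C9-O8 drops to a single bond, O3-C6 drops to a single bond, C4-C7 drops to a single bond, and C6-C4 rises to a double bond.

On the left stand two molecules. `[O:2]=[C:7]=[CH:4][C:6](=[O:3])Br` is a ketene, with C7 doubly bonded to O2 and to C4; C4 carries one hydrogen and the acyl bromide carbon C6, which holds O3 and the bromine. `C[CH:9]=[O:8]` is acetaldehyde, with C9 carrying a methyl group and a hydrogen beside O8. On the right stands one molecule, `C[C@@H:9]1[O:8][C:7](=[O:2])[CH:4]=[C:6](Br)[O:3]1`, with six ring atoms, two of them oxygen. C9 is now a stereocentre, the bromine is on C6, and O2 is a carbonyl oxygen on C7, outside the ring.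

Both levels are run on one set of geometries, from B3LYP-D3(BJ)/def2-SVP; a reaction energy is the difference between the separate, relaxed molecules of the two sides; the energies are electronic, in the gas phase.

The reaction energy of this step is -24.8 kcal/mol at M06-2X/def2-TZVP, -22.8 kcal/mol at ωB97M-V/def2-TZVP: a shift of +2.0 kcal/mol.

Within the class, over 473 counted steps, the median shift is +1.9 kcal/mol, with eight of ten between +1.2 kcal/mol and +2.5 kcal/mol; among those counted, this step lies inside that span.

For a further step of this class, the reaction energy at ωB97M-V/def2-TZVP is estimated as the one at M06-2X/def2-TZVP plus 1.9 kcal/mol, allowing 0.7 kcal/mol (how far the span above reaches from its median); that margin is on the change of level alone.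

For this step the rule yields -24.8 kcal/mol plus 1.9 kcal/mol, that is -22.9 kcal/mol, where ωB97M-V/def2-TZVP gives -22.8 kcal/mol; the difference, 0.1 kcal/mol, is inside the margin.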